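`CC(=O)[C:6]#[N+:1][O-:5].CN(C)[C:2]#[C:7]C`

Start with the bonds: you are looking for C6-C2 and O5-C7 in this reaction, `CC(=O)[C:6]#[N+:1][O-:5].CN(C)[C:2]#[C:7]C>>CC(=O)[c:6]1[n:1][o:5][c:7](C)[c:2]1N(C)C`. As drawn, from left to right, this step is a 1,3-dipolar cycloaddition of a nitrile oxide to an alkyne. What are the two molecules? The nitrile oxide is the chain of C6, N1 and O5: C6 is triple-bonded to N1 and bears an acetyl group, N1 carries the formal positive charge, and O5 carries the formal negative charge. The alkyne has its triple bond between C2 and C7; C2 bears a dimethylamino group and C7 a methyl group. Which ends meet? C6 meets C2, the alkyne carbon with the dimethylamino group, and O5 meets C7, the alkyne carbon with the methyl group. Is a bond broken outright? No: the triple bonds C6-N1 and C2-C7 give up bond order and stand in the product as ring bonds. The product is an isoxazole, a five-membered ring in which the formal charges on N1 and O5 are gone and O5 now bears C7. The geometries come from B3LYP-D3(BJ)/def2-SVP; the barriers, electronic energies in the gas phase, count from the complex of the two partners. This step's barrier reads 20.3 kcal/mol at B3LYP-D3(BJ)/def2-SVP and 20.5 kcal/mol at B3LYP-D3(BJ)/def2-TZVP, a move by +0.2 kcal/mol. That move has a median of +0.3 kcal/mol in its class (37 steps computed alike) and runs from -0.3 kcal/mol to +0.9 kcal/mol in eight of ten: this step lies inside that span. In the median the class hardly moves, by +0.3 kcal/mol: what matters is the allowance; for a next step computed alike expect the barrier at B3LYP-D3(BJ)/def2-TZVP within 0.6 kcal/mol of its barrier at B3LYP-D3(BJ)/def2-SVP plus the class's median: eight of ten or more of the counted steps lay inside. By themselves this step's two barriers differ by 0.2 kcal/mol; the class's median added gives a sum of 20.6 kcal/mol, 0.1 kcal/mol away: within the allowance. The 37 steps counted include this step.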